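What sits on the reacting atoms? The six-membered ring of `N#Cc1cccc(-[c:9]2[n:3][n:5][cH:8][n:11][n:10]2)c1` has two carbons: C9 carries the aryl ring with its cyano group, and C8 carries one hydrogen. Two ring nitrogens flank each of them, N3 and N10 beside C9, N5 and N11 beside C8. In `CO[C:4]#[CH:1]`, C4 carries the methoxy group and C1 carries one hydrogen. The step as drawn is `N#Cc1cccc(-[c:9]2[n:3][n:5][cH:8][n:11][n:10]2)c1.CO[C:4]#[CH:1]>>CO[C:4]1=[CH:1][C@H:8]2[N:5]=[N:3][C@:9]1(c1cccc(C#N)c1)[N:10]=[N:11]2`.

As drawn, from left to right, this step is a Diels-Alder reaction of an azine with an alkyne.

Two bonds form, C9-C4 and C8-C1, the C1-C4 triple bond drops to a double bond, and N3-N5 and N10-N11 gain double-bond character.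

What might such a pairing cost before any number is known? The forecaster reasoned that the methoxy group would push electron density onto C1. It reasoned that the nitrogen-rich ring should be electron poor and that the cyano-bearing aryl group should help moderately. The forecaster judged that this pairing should face a barrier beneath that of a simple alkyne. For the overall energy, the forecaster reasoned that two new single bonds should outweigh one alkyne pi bond and the weak stabilisation of the ring. It expected the bicyclic product to lose conjugation, yet the bond count should still make the step clearly downhill.

Now the question needs a convention: what follows is electronic energy at ωB97M-V/def2-TZVP on geometries from B3LYP-D3(BJ)/def2-SVP in the gas phase, with each barrier counted from the separated molecules, wherever nothing else is named. The calculation places the saddle point at a barrier of 15.8 kcal/mol at ωB97M-V/def2-TZVP//B3LYP-D3(BJ)/def2-SVP in the gas phase, in electronic energy, above the separated molecules. Concerning this climb, the blind forecast of 16.0 kcal/mol for the barrier in electronic energy above the separated molecules at ωB97M-V/def2-TZVP//B3LYP-D3(BJ)/def2-SVP in the gas phase lies 0.2 kcal/mol over the calculated value and counts as a hit.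

Is that figure the one a chemist needs? Vibrations have to be asked about next. Zero-point motion brings a barrier of 16.6 kcal/mol at ωB97M-V/def2-TZVP//B3LYP-D3(BJ)/def2-SVP in the gas phase, in electronic energy with zero-point energy, above the separated molecules. Thermal terms then bring a barrier of 16.1 kcal/mol at ωB97M-V/def2-TZVP//B3LYP-D3(BJ)/def2-SVP in the gas phase, in enthalpy, above the separated molecules.

The quantity of activation that enters the rate of a step is the difference between the saddle point and the starting state with every thermal term weighed in.

Its first form stands at a barrier of 29.2 kcal/mol at ωB97M-V/def2-TZVP//B3LYP-D3(BJ)/def2-SVP in the gas phase, in free energy (harmonic, 1 atm), above the separated molecules. What of the softest vibrations? Their treatment gives a barrier of 30.1 kcal/mol at ωB97M-V/def2-TZVP//B3LYP-D3(BJ)/def2-SVP in the gas phase, in free energy (low modes after Grimme, 1 atm), above the separated molecules. And the standard state? The last form comes to a barrier of 28.2 kcal/mol at ωB97M-V/def2-TZVP//B3LYP-D3(BJ)/def2-SVP in the gas phase, in free energy (low modes after Grimme, 1 M), above the separated molecules.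

From where should the count run? The two molecules can first meet in a complex. From there the path has a barrier of 22.5 kcal/mol at ωB97M-V/def2-TZVP//B3LYP-D3(BJ)/def2-SVP in the gas phase, in electronic energy, above the complex of the two partners. How far apart do the two zeros lie at the geometry level?

Counted from the complex of the two partners the barrier in electronic energy at B3LYP-D3(BJ)/def2-SVP in the gas phase is 8.8 kcal/mol higher than counted from the separated molecules. Keep basis-set superposition in mind: with a double-zeta basis, partners that sit close use each other's basis functions, so the complex and the saddle point both come out a few kcal/mol too low relative to the separated molecules.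

Where does the step lead? The step has a -35.7 kcal/mol reaction energy at ωB97M-V/def2-TZVP//B3LYP-D3(BJ)/def2-SVP in the gas phase, in electronic energy, between the minima at the two ends of the path. The path also carries a -31.9 kcal/mol reaction energy at B3LYP-D3(BJ)/def2-SVP in the gas phase, in electronic energy, between the minima at the two ends of the path. Beside these stands a -46.6 kcal/mol reaction energy at ωB97M-V/def2-TZVP//B3LYP-D3(BJ)/def2-SVP in the gas phase, in electronic energy, between the separate, relaxed molecules of the two sides. The blind forecast of -30.0 kcal/mol for the reaction energy in electronic energy between the separate, relaxed molecules of the two sides at ωB97M-V/def2-TZVP//B3LYP-D3(BJ)/def2-SVP in the gas phase lies 16.6 kcal/mol over the calculated value.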